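`C[c:5]1[cH:4][cH:1]c(=O)o[cH:3]1.c1coc([C:9]#[CH:6])n1>>C[C:5]1=[CH:4][C@H:1]2C(=O)O[C@@H:3]1[CH:6]=[C:9]2c1ncco1`

`C[c:5]1[cH:4][cH:1]c(=O)o[cH:3]1.FC(F)(F)[C:9]#[CH:6]>>C[C:5]1=[CH:4][C@@H:1]2C(=O)O[C@H:3]1[CH:6]=[C:9]2C(F)(F)F`

Each of the two reactions drawn here, read from left to right, is a Diels-Alder reaction of a 2-pyrone with an alkyne.

A single change separates the two drawings: the group on C9, which is an oxazol-2-yl group in the oxazol-2-yl member and a trifluoromethyl group in the trifluoromethyl member. The pyrone is the same molecule in both. It is a six-membered ring of five carbons and one oxygen, with a lactone carbonyl carbon between the ring oxygen and C1, and a methyl group on C5. Going round the ring from that carbonyl carbon, the atoms are C1, C4, C5, C3 and the ring oxygen. The diene runs from C1 to C3. The partner in each member is a terminal alkyne: C6 carries a hydrogen, C9 carries the group, and a triple bond joins them. Two bonds form, C1-C9 and C3-C6, and no bond breaks. Within the pyrone, C1-C4 and C5-C3 each drop to a single bond and C4-C5 rises to a double bond, while C9-C6 goes from a triple to a double bond. The changed group stands directly on C9, a reacting atom and one end of the new bond to C1. Each product is a bridged bicycle: a new six-membered carbon ring of C1, C4, C5, C3, C6 and C9, with double bonds at C4-C5 and C9-C6, and the lactone unit of carbonyl carbon and oxygen bridging C1 and C3.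

A gap is called only where it is larger than 1.0 kcal/mol; the kind of energy and the level stay the same throughout: electronic energy, at B3LYP-D3(BJ)/def2-SVP; each structure is the one optimised in the gas phase, with the solvent model added by a single-point calculation; for either member a barrier is the height above the separated molecules. In the gas phase the calculation gives 16.1 kcal/mol for the oxazol-2-yl member and 15.5 kcal/mol for the trifluoromethyl member; the gap, 0.6 kcal/mol, is too close to call. In a conductor-like polarizable continuum model of toluene, the oxazol-2-yl member has a barrier of 16.9 kcal/mol and the trifluoromethyl member one of 15.5 kcal/mol; the gap is 1.4 kcal/mol, and the lower barrier is the trifluoromethyl member's. With the change of medium the oxazol-2-yl member's barrier moves by +0.8 kcal/mol and the trifluoromethyl member's by 0.0 kcal/mol: the gap (the trifluoromethyl member's barrier less the oxazol-2-yl member's) goes from -0.6 kcal/mol to -1.4 kcal/mol and so moves by 0.8 kcal/mol. Over 533 counted pairs, made of 315 reactions of this class, 0.7 kcal/mol is the median size of a barrier's move and 0.2 kcal/mol that of a gap's; eight of ten gaps move by 0.5 kcal/mol or less; of the 344 pairs whose gap is called in the gas phase, the order in the conductor-like model of toluene is the same in 320, the reverse in none and too close to call in 24; this pair is one of those counted. Turning to a further pair of the class, the gap in the gas phase stands for the gap in the conductor-like model of toluene, give or take 0.5 kcal/mol in eight cases of ten; a single barrier is another matter: its median move, 0.7 kcal/mol, is at least twice the gap's, 0.2 kcal/mol; the 0.5 kcal/mol comes from the spread of the gaps' moves and says nothing of the error of the continuum model. With 0.8 kcal/mol, the move of this pair's gap lies beyond the allowance of 0.5 kcal/mol; and an order that cannot be called in the gas phase is called in the conductor-like model of toluene: the lower barrier is the trifluoromethyl member's.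

How often such an estimate holds was counted on some computed cases of the class; for further cases it may hold less often.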